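In `CC[C:3](=[O:5])[Si:7](C)(C)C>>CC[C:3][O:5][Si:7](C)(C)C`, the bond to be made is Si7-O5 and the bond to be broken is Si7-C3. The step drawn here, read from left to right, is a 1,2-shift of silicon from carbon to oxygen in an acylsilane. The reactant, `CC[C:3](=[O:5])[Si:7](C)(C)C`, is a neutral acylsilane. Its carbonyl carbon C3 carries three partners: an ethyl group, the oxygen O5 through a double bond, and the silicon Si7. Si7 bears three methyl groups, and O5 has C3 as its one bonded neighbour. The product, `CC[C:3][O:5][Si:7](C)(C)C`, is a neutral siloxycarbene. On this side O5 links C3 and Si7, and C3-O5 drops to a single bond. C3 has two bonded neighbours, the ethyl group and O5, and bears no hydrogen. Si7 passes from C3 to O5, which stands as its fourth neighbour in the place of C3. By reaction energy is meant the difference between the reactant and the product, each at its lowest located minimum; electronic energies in the gas phase are used throughout; only the level of the energy changes: the geometries are those of B3LYP-D3(BJ)/def2-SVP. This step's reaction energy reads 24.1 kcal/mol at M06-2X/def2-TZVP and 24.3 kcal/mol at ωB97M-V/def2-TZVP: the reaction energy shifts by +0.2 kcal/mol. Within the class, over 105 counted steps, the shift has its median at +0.6 kcal/mol; +0.3 kcal/mol to +0.8 kcal/mol holds eight of ten; this step is among those counted and lies under that span. For a further step of this class, add 0.6 kcal/mol to the value at M06-2X/def2-TZVP, and the result estimates its reaction energy at ωB97M-V/def2-TZVP, with a margin of 0.3 kcal/mol, that span's farthest reach from its median; the margin tells how well the one level can stand in for the other in this class, not how accurate either is. Applied to this step, the rule turns 24.1 kcal/mol into 24.7 kcal/mol (plus 0.6 kcal/mol), where ωB97M-V/def2-TZVP gives 24.3 kcal/mol; 0.4 kcal/mol apart, outside the margin.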